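The question is what barrier each level of theory gives for the step `C[N:4]=[N+:2]=[N-:1].c1ccc([N:6]=[C:8]=[S:7])cc1>>C[n:4]1[n:2][n:1]/[c:8](=[N:6]\c2ccccc2)[s:7]1`.

Two bonds have to be made, N4-S7 and N1-C8, and the drawing marks no bond as broken. Each new bond joins an end of the azide chain, N4 or N1, to one atom of the carbon-sulfur double bond. S7-C8 drops to a single bond, and so does N2-N4. N4 carries the methyl group and N6 carries the phenyl group. The new ring holds five atoms, N4, N2, N1, C8 and S7, and N6 stands outside it, attached to C8.

As drawn, from left to right, this step is a 1,3-dipolar cycloaddition of an organic azide to an isothiocyanate. This way round at the carbon-sulfur double bond is one of several ways in which these two partners could add: at either double bond of the isothiocyanate group, and either way round at each; calculation alone does not settle which way such partners take in an experiment.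

The saddle point and the minima on both sides were optimised at B3LYP-D3(BJ)/def2-SVP in the gas phase, and every other level is a single point on those geometries. How high is the saddle point at the level of its geometry? What does each single-point level give for it? What reaction energy belongs to each level? By how much does each barrier differ from the reference?

The level is B3LYP-D3(BJ)/def2-SVP in the gas phase, the energies are given in electronic energy and a barrier is counted from the separated molecules, unless something else is named. The level of the geometry gives the step a barrier of 29.0 kcal/mol above the separated molecules, in electronic energy at B3LYP-D3(BJ)/def2-SVP in the gas phase. The first single point yields a barrier of 35.3 kcal/mol above the separated molecules, in electronic energy at B3LYP/def2-SVP//B3LYP-D3(BJ)/def2-SVP in the gas phase. A further functional with the same basis set gives a barrier of 28.5 kcal/mol above the separated molecules, in electronic energy at PBE0-D3(BJ)/def2-SVP//B3LYP-D3(BJ)/def2-SVP in the gas phase. Of the two single points with the remaining basis set, the first delivers a barrier of 34.3 kcal/mol above the separated molecules, in electronic energy at ωB97M-V/def2-TZVP//B3LYP-D3(BJ)/def2-SVP in the gas phase. The second delivers a barrier of 37.4 kcal/mol above the separated molecules, in electronic energy at ωB97X-D/def2-TZVP//B3LYP-D3(BJ)/def2-SVP in the gas phase.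

Now the reaction energies, in the same order of levels. The calculation begins with a reaction energy that comes to -4.6 kcal/mol between the separate, relaxed molecules of the two sides, in electronic energy at B3LYP-D3(BJ)/def2-SVP in the gas phase. The first single point has a reaction energy that comes to 1.7 kcal/mol between the separate, relaxed molecules of the two sides, in electronic energy at B3LYP/def2-SVP//B3LYP-D3(BJ)/def2-SVP in the gas phase. Next in the sequence stands a reaction energy that comes to -10.6 kcal/mol between the separate, relaxed molecules of the two sides, in electronic energy at PBE0-D3(BJ)/def2-SVP//B3LYP-D3(BJ)/def2-SVP in the gas phase. The remaining basis set brings a reaction energy that comes to -6.9 kcal/mol between the separate, relaxed molecules of the two sides, in electronic energy at ωB97M-V/def2-TZVP//B3LYP-D3(BJ)/def2-SVP in the gas phase. The closing value for the step is a reaction energy that comes to -3.2 kcal/mol between the separate, relaxed molecules of the two sides, in electronic energy at ωB97X-D/def2-TZVP//B3LYP-D3(BJ)/def2-SVP in the gas phase.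

That leaves the distance of each barrier from the reference. The dispersion term comes up for the step in its own right: at B3LYP-D3(BJ)/def2-SVP, in electronic energy, the D3(BJ) dispersion term lowers the barrier, counted from the separated molecules, by 6.3 kcal/mol. Turning to the next level, with B3LYP-D3(BJ)/def2-SVP as the reference, PBE0-D3(BJ)/def2-SVP//B3LYP-D3(BJ)/def2-SVP moves the barrier, counted from the separated molecules, by no more than 0.5 kcal/mol, in electronic energy in the gas phase: the two values count as about the same. With the remaining basis set, with B3LYP-D3(BJ)/def2-SVP as the reference, ωB97M-V/def2-TZVP//B3LYP-D3(BJ)/def2-SVP gives a barrier, counted from the separated molecules, that is 5.3 kcal/mol higher, in electronic energy in the gas phase. For the final level in the sequence, with B3LYP-D3(BJ)/def2-SVP as the reference, ωB97X-D/def2-TZVP//B3LYP-D3(BJ)/def2-SVP gives a barrier, counted from the separated molecules, that is 8.4 kcal/mol higher, in electronic energy in the gas phase.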